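`CO[C@@H:2]1[C:5](=O)[CH:7]=[C:6]1O[Si](C)(C)C>>CO/[CH:2]=[C:6](/O[Si](C)(C)C)[CH:7]=[C:5]=O`

`CO[C@H:2]1[C:5](=O)[CH:7]=[C:6]1c1cccc(F)c1>>CO/[CH:2]=[C:6](/c1cccc(F)c1)[CH:7]=[C:5]=O`

The two reactions drawn here belong to one class: read from left to right, each is an electrocyclic ring opening of a cyclobutenone to a vinylketene.

The single change between the two structures is the group on C6: the trimethylsiloxy member carries an oxygen there, bonded to a silicon that holds three methyl groups, and the 3-fluorophenyl member carries a benzene ring joined through one ring carbon, with fluorine at the meta position. Each reactant is a cyclobutenone with a ring of four carbons. Around that ring run C2, which holds a methoxy group and one hydrogen; C5, the ketone carbon; C7, which holds one hydrogen; and C6, bonded to C7 by the ring double bond and to C2 by a single bond. In each reaction C5-C2 breaks, and no bond forms between atoms that were apart. C6-C2 rises to a double bond, C5-C7 rises to a double bond, and C7-C6 drops to a single bond. The varied group stays on C6, an atom with two ring bonds that change order, next to C2, an end of the breaking bond. Each product is an open chain: the methoxy group on C2, C2 double-bonded to C6, C6 bearing the varied group and joined to C7, and C7 double-bonded to C5, which keeps its oxygen as the ketene end.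

The geometries come from B3LYP-D3(BJ)/def2-SVP for both levels; all barriers here are electronic energies in the gas phase; two barriers that lie 1.0 kcal/mol or less apart count as too close to call; a barrier means, for both members, the height above the reactant at its lowest located minimum. At B3LYP-D3(BJ)/def2-SVP one finds a barrier of 35.2 kcal/mol for the trimethylsiloxy member and of 33.1 kcal/mol for the 3-fluorophenyl member; the gap is 2.1 kcal/mol, and the lower barrier is the 3-fluorophenyl member's. At ωB97M-V/def2-TZVP the barrier is 38.7 kcal/mol for the trimethylsiloxy member and 37.2 kcal/mol for the 3-fluorophenyl member; the gap is 1.5 kcal/mol, and the lower barrier is the 3-fluorophenyl member's. With the change of level the trimethylsiloxy member's barrier moves by +3.5 kcal/mol and the 3-fluorophenyl member's by +4.1 kcal/mol: the gap (the 3-fluorophenyl member's barrier less the trimethylsiloxy member's) goes from -2.1 kcal/mol to -1.5 kcal/mol and so moves by 0.6 kcal/mol. For the 350 pairs counted in this class, which 307 reactions make up, a gap moves by 0.5 kcal/mol in the median where a barrier moves by 3.1 kcal/mol (sizes alone), and by 0.9 kcal/mol or less in eight pairs of ten; 237 of the pairs have a gap that is called at B3LYP-D3(BJ)/def2-SVP: at ωB97M-V/def2-TZVP the order is kept in 192 of these, turned round in none and too close to call in 45; the count takes in this pair too. Turning to a further pair of the class, take the gap at B3LYP-D3(BJ)/def2-SVP as the estimate of the gap at ωB97M-V/def2-TZVP, usually to within 0.9 kcal/mol; a barrier by itself moves by 3.1 kcal/mol in the median, at least twice as far as a gap (0.5 kcal/mol); these numbers are on the change of level alone, not on how true either level is. With 0.6 kcal/mol, the move of this pair's gap lies within the allowance of 0.9 kcal/mol; the pair's order holds: the 3-fluorophenyl member has the lower barrier at B3LYP-D3(BJ)/def2-SVP and at ωB97M-V/def2-TZVP.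

How often such an estimate holds was counted on some computed cases of the class; for further cases it may hold less often.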